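Two bonds have to be made and two broken in `[CH3:1][OH:3].CCOC(C)(C)[CH:6]=[O:8]>>[CH2:1]=[O:3].CCOC(C)(C)[CH2:6][OH:8]`: H1-C6 and H3-O8 form, H1-C1 and O3-H3 break. Both hydrogens that travel start on the alcohol `[CH3:1][OH:3]`, where H1 is one of the three hydrogens on C1 and H3 is the hydroxyl hydrogen on O3. The other partner, `CCOC(C)(C)[CH:6]=[O:8]`, is an aldehyde: C6 carries one hydrogen, is double-bonded to O8 and is joined to a quaternary carbon that bears two methyl groups and an ethoxy group. The two hydrogens end up on that aldehyde unit, the former H1 on C6 and the former H3 on O8. H1 thus passes from carbon to carbon and H3 from oxygen to oxygen.

The carbon-oxygen links answer to these transfers: C1-O3 rises to a double bond, and C6-O8 drops to a single bond. O3, bonded to C1 and H3 on the left of the arrow, is bonded to C1 alone on the right. C6, with three neighbours on the left, has four on the right. The products are formaldehyde, `[CH2:1]=[O:3]`, and the primary alcohol `CCOC(C)(C)[CH2:6][OH:8]`, in which C6 carries the former H1 beside its original hydrogen and O8 carries the former H3. Read across the arrow, the alcohol has become an aldehyde and the aldehyde has become an alcohol. The quaternary carbon, its two methyl groups and the ethoxy group appear unchanged on both sides, and every bond named so far lies at C1, O3, C6 or O8. That leaves one saddle point between the two sides and six atoms to watch: C1, O3, H1, H3, C6 and O8. How high is that saddle point?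

No structure was relaxed in a solvent: each number there rests on single points at the gas-phase geometries and is set against the gas phase; energies are electronic, at B3LYP-D3(BJ)/def2-SVP, the barrier counted from the complex of the two partners; 0.5 kcal/mol or less counts as about the same. The calculation gives the transfer of H1 and H3 a barrier of 28.6 kcal/mol in the gas phase. In acetonitrile the conductor-like model raises the barrier by 0.2 kcal/mol and SMD lowers it by 0.3 kcal/mol: both count as about the same as in the gas phase. In toluene the conductor-like model raises the barrier by 0.1 kcal/mol and SMD lowers it by 0.3 kcal/mol: both count as about the same as in the gas phase. Between the two solvents in the conductor-like model the barrier differs by 0.1 kcal/mol, which counts as about the same. By charge is meant the IAO charge. The named atoms are, as drawn, C1, O3, H1 and H3 of the alcohol and C6 and O8 of the aldehyde, and the bonds that change at them are H1-C6, H3-O8, H1-C1, O3-H3, C1-O3 and C6-O8. The named atoms bear 0.28 e less charge, whatever its sign, at the transition state than at the reactant end of the path. Of every 100 steps computed alike whose named atoms bear over 0.10 e less charge, signs aside, at the transition state, acetonitrile in the conductor-like model lowers the barrier in 31, leaves it about the same in 35 and raises it in 34: this step is one of the 35 with about the same barrier; in SMD acetonitrile leaves this step's barrier about the same.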